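`C/[N:4]=[N+:7](\C)[N-:2]C(=O)C(F)(F)F.[CH:3]#[CH:9]>>C[N:4]1[N:7](C)[N:2](C(=O)C(F)(F)F)[CH:9]=[CH:3]1`

`C/[N:4]=[N+:7](\C)[N-:2]c1cccc(Cl)c1.[CH:3]#[CH:9]>>C[N:4]1[N:7](C)[N:2](c2cccc(Cl)c2)[CH:9]=[CH:3]1`

As drawn, from left to right, either reaction is a 1,3-dipolar cycloaddition of an azimine to an alkyne.

Same in both: the alkyne is ethyne, C3 and C9 joined by a triple bond, each carrying one hydrogen. Same too is the azimine chain N4, N7, N2, with a methyl group on N4 and another on N7. N7 carries the formal positive charge, N2 the formal negative charge, and N4-N7 is drawn as a double bond. Two bonds form: N4-C3 and N2-C9. Each end of the nitrogen chain takes one alkyne carbon. Nothing breaks as drawn. N4-N7 drops to a single bond, and C3-C9 goes from triple to double. The one change sits on N2. The trifluoroacetyl member has a trifluoroacetyl group there, bonded through its carbonyl carbon; the 3-chlorophenyl member has a 3-chlorophenyl ring there, bonded through a ring carbon, with the chlorine meta to that attachment. N2 is one of the atoms that gain a new bond, which puts the varied group directly on a reacting atom. Each product is a neutral five-membered ring of N4, N7, N2, C9 and C3, carrying both methyl groups and, on N2, the group it started with.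

Both members' barriers are counted from the separated molecules; electronic energy and the level B3LYP-D3(BJ)/def2-SVP hold for every barrier here; one set of geometries, from the gas phase, serves both media; gaps of 1.0 kcal/mol or less are left uncalled.

For the trifluoroacetyl member the barrier in the gas phase is 6.5 kcal/mol, for the 3-chlorophenyl member it is 8.3 kcal/mol, a gap of 1.8 kcal/mol with the trifluoroacetyl member as the lower.

In a conductor-like polarizable continuum model of toluene, the trifluoroacetyl member has a barrier of 9.5 kcal/mol and the 3-chlorophenyl member one of 10.4 kcal/mol; the gap, 0.9 kcal/mol, is too close to call.

Set against the gas phase, the conductor-like model of toluene moves the trifluoroacetyl member's barrier by +3.0 kcal/mol and the 3-chlorophenyl member's by +2.1 kcal/mol; the gap between the two, counted as the 3-chlorophenyl member's barrier less the trifluoroacetyl member's, changes from +1.8 kcal/mol to +0.9 kcal/mol, by 0.9 kcal/mol.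

Over 532 counted pairs, made of 359 reactions of this class, the same change of medium moves a barrier by 2.0 kcal/mol in the median and a pair's gap by 0.6 kcal/mol, sizes without sign; eight of ten gaps move by 1.2 kcal/mol or less; of the 355 pairs whose gap is called in the gas phase, the order is kept in the conductor-like model of toluene by 325, turned round by 2 and too close to call for 28; the count holds this pair too.

With a further pair of the class in view, the gap in the conductor-like model of toluene is estimated as the gap in the gas phase, plus or minus 1.2 kcal/mol in eight cases of ten; a single barrier is another matter: its median move, 2.0 kcal/mol, is at least twice the gap's, 0.6 kcal/mol; these numbers are on the change of medium alone, not on how true the continuum model is.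

This pair's own move of the gap, 0.9 kcal/mol, lies within the 1.2 kcal/mol of eight in ten; and the order that is called in the gas phase cannot be called in the conductor-like model of toluene.

How often such an estimate holds was counted on some computed cases of the class; for further cases it may hold less often.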